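In `C[Si](C)(C)O[C:5]1=[CH:6][CH2:8][N:4]=[N:3][C@H:2]1C>>C[Si](C)(C)O/[C:5](=[CH:2]/C)[CH:6]=[CH2:8].[N:3]#[N:4]` two bonds have to break, C2-N3 and C8-N4, and both of them tie the nitrogen pair to carbon. The remaining changes are changes of order as drawn: C2-C5 rises to a double bond, C6-C8 rises to a double bond, N4-N3 rises to a triple bond, and C5-C6 drops to a single bond. The six-membered ring as drawn carries a methyl group on C2 and a trimethylsilyloxy group on C5; it opens into a chain that keeps both groups, and the two nitrogen atoms leave as dinitrogen.

The step drawn here, read from left to right, is a retro-Diels-Alder loss of dinitrogen from a 3,6-dihydropyridazine to a diene.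

The saddle point of this step and the minima on both sides were optimised at B3LYP-D3(BJ)/def2-SVP, and every other level in this account is a single point on those structures. In which direction does the barrier shift at each of those levels, and by how much? What barrier and what reaction energy stand at each one? What follows is electronic energy at B3LYP-D3(BJ)/def2-SVP in the gas phase wherever nothing else is named, with each barrier counted from the reactant at its lowest located minimum.

The first level to take has the basis set of the geometry's own level. Going from B3LYP-D3(BJ)/def2-SVP to B3LYP/def2-SVP//B3LYP-D3(BJ)/def2-SVP, in electronic energy in the gas phase, raises the barrier, counted from the reactant at its lowest located minimum, by 1.5 kcal/mol. The next two levels carry a different functional and a different basis set from the geometry's own level, and each is taken on its own. For the first of them, going from B3LYP-D3(BJ)/def2-SVP to ωB97M-V/def2-TZVP//B3LYP-D3(BJ)/def2-SVP, in electronic energy in the gas phase, raises the barrier, counted from the reactant at its lowest located minimum, by 3.7 kcal/mol. For the second, going from B3LYP-D3(BJ)/def2-SVP to ωB97X-D/6-311+G(d,p)//B3LYP-D3(BJ)/def2-SVP, in electronic energy in the gas phase, raises the barrier, counted from the reactant at its lowest located minimum, by 4.0 kcal/mol.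

Now the barriers themselves, in the same order of levels, beginning with the geometry's own. The calculation puts the saddle point of this ring opening at a 14.6 kcal/mol barrier in electronic energy above the reactant at its lowest located minimum at B3LYP-D3(BJ)/def2-SVP in the gas phase. Next comes a 16.2 kcal/mol barrier in electronic energy above the reactant at its lowest located minimum at B3LYP/def2-SVP//B3LYP-D3(BJ)/def2-SVP in the gas phase. The loss of dinitrogen then stands at an 18.3 kcal/mol barrier in electronic energy above the reactant at its lowest located minimum at ωB97M-V/def2-TZVP//B3LYP-D3(BJ)/def2-SVP in the gas phase. The last of the four is an 18.6 kcal/mol barrier in electronic energy above the reactant at its lowest located minimum at ωB97X-D/6-311+G(d,p)//B3LYP-D3(BJ)/def2-SVP in the gas phase.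

What remains is the energy between the ring compound and its two products, taken in the same order. The step comes out with a -30.2 kcal/mol reaction energy in electronic energy between the separate, relaxed molecules of the two sides at B3LYP-D3(BJ)/def2-SVP in the gas phase. Next stands a -33.8 kcal/mol reaction energy in electronic energy between the separate, relaxed molecules of the two sides at B3LYP/def2-SVP//B3LYP-D3(BJ)/def2-SVP in the gas phase. Then come a -35.1 kcal/mol reaction energy in electronic energy between the separate, relaxed molecules of the two sides at ωB97M-V/def2-TZVP//B3LYP-D3(BJ)/def2-SVP in the gas phase and a -32.1 kcal/mol reaction energy in electronic energy between the separate, relaxed molecules of the two sides at ωB97X-D/6-311+G(d,p)//B3LYP-D3(BJ)/def2-SVP in the gas phase.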